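`C[C:6](=O)[O:5]/[CH:3]=[CH:7]\[CH:2]=[N:9]\c1cccc(C#N)c1>>C[C:6](=O)[N:9](c1cccc(C#N)c1)/[CH:2]=[CH:7]\[CH:3]=[O:5]`

`C[C:6](=O)[O:5]/[CH:3]=[CH:7]\[CH:2]=[N:9]\c1cccc(Cl)c1>>C[C:6](=O)[N:9](c1cccc(Cl)c1)/[CH:2]=[CH:7]\[CH:3]=[O:5]`

Taken from left to right as drawn, the one reaction is a 1,5-shift of an acyl group from oxygen to nitrogen and so is the other.

Same in the 3-cyanophenyl member and the 3-chlorophenyl member: an acetyl group with its carbonyl carbon C6, and a three-carbon chain running C3, C7, C2, with O5 on C3 and N9 on C2. Left-hand side of each reaction: the acetyl group sits on O5, which makes the molecule an enol ester whose chain ends in an imine at C2. Right-hand side: the acetyl group sits on N9, which makes the molecule an amide whose chain ends in an aldehyde at C3. The new bond is N9-C6, and O5-C6 is the one that is gone. Both are the same in the two members. Along the chain, again for both members, C3-O5 rises to a double bond, C7-C3 drops to a single bond, C2-C7 rises to a double bond, and N9-C2 drops to a single bond.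

One group is changed: the aryl group on N9, 3-cyanophenyl in the one member and 3-chlorophenyl in the other. On each side that ring sits directly on N9, an atom whose bonds change. The cyano group or the chlorine atom is further off, at the meta position of the ring, two ring bonds from the carbon that holds N9.

Which member has the lower, that is the more negative, reaction energy is said only for differences above 1.0 kcal/mol; the four numbers rest on the structures optimised in the gas phase; right-hand side less left-hand side, taken between the reactant and the product, each at its lowest located minimum: that is either member's reaction energy; what is compared throughout is the electronic reaction energy at B3LYP-D3(BJ)/def2-SVP.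

The 3-cyanophenyl member has a reaction energy of -3.2 kcal/mol in the gas phase, the 3-chlorophenyl member one of -1.5 kcal/mol: the 3-cyanophenyl member is lower in reaction energy by 1.7 kcal/mol.

The reaction energies in a conductor-like polarizable continuum model of acetonitrile are -6.6 kcal/mol (the 3-cyanophenyl member) and -5.6 kcal/mol (the 3-chlorophenyl member); with a difference of 1.0 kcal/mol no lower member is named.

The difference, the 3-chlorophenyl member's reaction energy less the 3-cyanophenyl member's, is what a formal exchange would cost or give: the 3-chlorophenyl member's reaction forwards together with the 3-cyanophenyl member's backwards.

As the medium changes, the 3-cyanophenyl member's reaction energy shifts by -3.4 kcal/mol, the 3-chlorophenyl member's by -4.1 kcal/mol; that takes the difference from +1.7 kcal/mol to +1.0 kcal/mol: a change of 0.7 kcal/mol.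

From 147 reactions of this class 168 pairs were formed and counted: one reaction energy shifts by 2.0 kcal/mol and a pair's difference by 1.1 kcal/mol (median sizes); in eight pairs out of ten the difference changes by 2.2 kcal/mol at most; ranking is possible in the gas phase for 107 pairs: in the conductor-like model of acetonitrile the ranking comes out the same in 82, opposite in 2, too close to call in 23; this pair is part of that count.

Given a further pair from this class, carry the difference in the gas phase over unchanged; eight times out of ten the difference in the conductor-like model of acetonitrile lies within 2.2 kcal/mol of that; the lower member stays the lower in 82 of 107 pairs that can be ranked; single reaction energies are shifted more, but less than twice as much: 2.0 kcal/mol against 1.1 kcal/mol in the median; agreement between the two settings is counted; the accuracy of the continuum model is a separate matter.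

In this pair the difference changes by 0.7 kcal/mol, within the rule's 2.2 kcal/mol; in the gas phase the lower reaction energy belongs to the 3-cyanophenyl member; in the conductor-like model of acetonitrile the call is too close.

How often such an estimate holds was counted on some computed cases of the class; for further cases it may hold less often.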